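How high is the barrier of this step, and how much does the number depend on the level of theory?

The bonds come first, and for those we need the step as drawn: `CS[C:2](=[S:9])[O:3][CH2:5]/[CH:8]=[CH:7]/[N+](=O)[O-]>>CS[C:2]([S:9][C@H:7]([N+](=O)[O-])[CH:8]=[CH2:5])=[O:3]`. The new bond S9-C7 forms and O3-C5 breaks. S9 is drawn double-bonded to C2 on the left, and on the right it is also bonded to C7, the carbon that carries the nitro group. O3 links C2 and C5 on the left and stays on C2 alone on the right. Along the way S9-C2 drops to a single bond and C2-O3 rises to a double bond, while C8-C7 drops to a single bond and C5-C8 rises to a double bond.

As drawn, from left to right, this step is a [3,3] rearrangement of an O-allylic thiono compound to the S-allylic thiolo compound, drawn as one step.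

At the saddle point the reacting atoms form a ring of six atoms, lying roughly as in the boat form of cyclohexane. The saddle point and the minima on both sides were optimised at B3LYP-D3(BJ)/def2-SVP, and every other level is a single point on those geometries. Two questions are open. What does each other level do to the barrier? And how high is the barrier at each level?

Here the level is B3LYP-D3(BJ)/def2-SVP in the gas phase, energies are told in electronic energy and a barrier is measured from the reactant at its lowest located minimum, save where something else is named.

Take the shifts one at a time, beginning with the dispersion term. For this step, at B3LYP-D3(BJ)/def2-SVP, in electronic energy, the D3(BJ) dispersion term lowers the barrier, counted from the reactant at its lowest located minimum, by 3.6 kcal/mol. Now change the basis set alone. Set against B3LYP-D3(BJ)/def2-SVP, B3LYP-D3(BJ)/def2-TZVP//B3LYP-D3(BJ)/def2-SVP moves the barrier, counted from the reactant at its lowest located minimum, by 0.7 kcal/mol: the two values count as about the same; both barriers are in electronic energy in the gas phase. Next, keep the basis set of the geometry's own level and change to another functional. Set against B3LYP-D3(BJ)/def2-SVP, PBE0-D3(BJ)/def2-SVP//B3LYP-D3(BJ)/def2-SVP raises the barrier, counted from the reactant at its lowest located minimum, by 3.4 kcal/mol; both barriers are in electronic energy in the gas phase. A third functional goes on that same basis set. Set against B3LYP-D3(BJ)/def2-SVP, ωB97X-D/def2-SVP//B3LYP-D3(BJ)/def2-SVP raises the barrier, counted from the reactant at its lowest located minimum, by 7.7 kcal/mol; both barriers are in electronic energy in the gas phase. The last level differs from the geometry's own in both functional and basis set. Set against B3LYP-D3(BJ)/def2-SVP, M06-2X/6-31G(d)//B3LYP-D3(BJ)/def2-SVP raises the barrier, counted from the reactant at its lowest located minimum, by 7.5 kcal/mol; both barriers are in electronic energy in the gas phase.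

Now the barriers themselves, in the same order of levels. The starting point is a 28.5 kcal/mol barrier at B3LYP-D3(BJ)/def2-SVP in the gas phase, in electronic energy, above the reactant at its lowest located minimum. Beside it stands a 32.1 kcal/mol barrier at B3LYP/def2-SVP//B3LYP-D3(BJ)/def2-SVP in the gas phase, in electronic energy, above the reactant at its lowest located minimum. The change of basis set brings a 27.8 kcal/mol barrier at B3LYP-D3(BJ)/def2-TZVP//B3LYP-D3(BJ)/def2-SVP in the gas phase, in electronic energy, above the reactant at its lowest located minimum. Then comes a 31.9 kcal/mol barrier at PBE0-D3(BJ)/def2-SVP//B3LYP-D3(BJ)/def2-SVP in the gas phase, in electronic energy, above the reactant at its lowest located minimum. The third functional gives a 36.2 kcal/mol barrier at ωB97X-D/def2-SVP//B3LYP-D3(BJ)/def2-SVP in the gas phase, in electronic energy, above the reactant at its lowest located minimum. The last entry is a 36.0 kcal/mol barrier at M06-2X/6-31G(d)//B3LYP-D3(BJ)/def2-SVP in the gas phase, in electronic energy, above the reactant at its lowest located minimum.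

What about the far end of the path, where the product stands against the reactant? The calculation begins with a reaction energy of -8.1 kcal/mol at B3LYP-D3(BJ)/def2-SVP in the gas phase, in electronic energy, between the reactant and the product, each at its lowest located minimum, and next to it comes a reaction energy of -7.3 kcal/mol at B3LYP/def2-SVP//B3LYP-D3(BJ)/def2-SVP in the gas phase, in electronic energy, between the reactant and the product, each at its lowest located minimum. The change of basis set brings a reaction energy of -10.3 kcal/mol at B3LYP-D3(BJ)/def2-TZVP//B3LYP-D3(BJ)/def2-SVP in the gas phase, in electronic energy, between the reactant and the product, each at its lowest located minimum. Then come a reaction energy of -7.9 kcal/mol at PBE0-D3(BJ)/def2-SVP//B3LYP-D3(BJ)/def2-SVP in the gas phase, in electronic energy, between the reactant and the product, each at its lowest located minimum and a reaction energy of -8.0 kcal/mol at ωB97X-D/def2-SVP//B3LYP-D3(BJ)/def2-SVP in the gas phase, in electronic energy, between the reactant and the product, each at its lowest located minimum. The last entry is a reaction energy of -6.3 kcal/mol at M06-2X/6-31G(d)//B3LYP-D3(BJ)/def2-SVP in the gas phase, in electronic energy, between the reactant and the product, each at its lowest located minimum.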